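`CO[c:4]1o[cH:8][cH:5][cH:7]1.c1cc(C[CH:2]=[O:3])co1`

The ring in which the bonds change has six atoms: C4, C7, C5 and C8 from one molecule, C2 and O3 from the other. The methoxy member shows them in its drawn reaction, `CO[c:4]1o[cH:8][cH:5][cH:7]1.c1cc(C[CH:2]=[O:3])co1>>CO[C@:4]12O[C@H:8]([CH:5]=[CH:7]1)[O:3][C@@H:2]2Cc1ccoc1`. Which bonds change along this ring? Two new bonds close it, C4-C2 and C8-O3, one at each end of the carbon chain C4, C7, C5, C8. C2-O3 drops to a single bond, C4-C7 drops to a single bond, C5-C8 drops to a single bond, and C7-C5 rises to a double bond. The oxygen of the five-membered ring of `CO[c:4]1[cH:7][cH:5][cH:8]o1` stands outside these six atoms and ends up as a bridge between C4 and C8 in the product `CO[C@]12C=C[C@H](O[C@@H]1Cc1ccoc1)O2`.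

What differs from member to member? The aldehyde `[O:3]=[CH:2]Cc1ccoc1` is the same throughout, as is the five-membered ring with its oxygen. The one change is the group on C4, the carbon that takes the new bond to C2. The bromo member starts from `Brc1ccco1`, the methylthio member from `CSc1ccco1` and the acetamido member from `CC(=O)Nc1ccco1`. Every member keeps the ring of six reacting atoms and the same two new bonds, and in every member the group stands directly on a reacting atom.

How do the groups sort as drawn? By the atom bound to C4: the methoxy group through oxygen, the methylthio group through sulfur, the acetamido group through nitrogen, and the bromo group is the bromine atom itself. The methoxy and methylthio groups each carry a methyl group on that atom. The acetamido group has a hydrogen and a carbonyl carbon on its nitrogen, and the bromine carries nothing further. C8, at the other end of the chain, bears a hydrogen in all four.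

How high is the climb to the transition state? The setting, unless another is named: electronic energy, ωB97M-V/def2-TZVP//B3LYP-D3(BJ)/def2-SVP, the gas phase, with a barrier measured from the separated molecules. Each member starts from its two separate molecules and passes through a transition state with the ring of six atoms. For the step as drawn, in rising order of the barrier in electronic energy above the separated molecules at ωB97M-V/def2-TZVP//B3LYP-D3(BJ)/def2-SVP in the gas phase: the acetamido member, 20.5 kcal/mol; the bromo member, 22.2 kcal/mol; the methylthio member, 24.3 kcal/mol, and the methoxy member, 24.5 kcal/mol, about the same. The series spans a range of 4.0 kcal/mol between the lowest and the highest value of the barrier in electronic energy above the separated molecules at ωB97M-V/def2-TZVP//B3LYP-D3(BJ)/def2-SVP in the gas phase in the series.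

The products come next. Each keeps the bridged skeleton of the methoxy product, with the group still on C4 and the new bonds C4-C2 and C8-O3 in place. Does the reaction energy go along with the barrier? For the same four steps, in rising order of the reaction energy in electronic energy between the separate, relaxed molecules of the two sides at ωB97M-V/def2-TZVP//B3LYP-D3(BJ)/def2-SVP in the gas phase: the bromo member, -1.7 kcal/mol, and the methoxy member, -1.7 kcal/mol, and the acetamido member, -1.4 kcal/mol, about the same; the methylthio member, 0.6 kcal/mol.

Now the atoms of the new bonds. The group stands on C4, and C2 is the atom that reaches it, while C8 and O3 lie at the other end of the ring. By bond order is meant the Wiberg bond order in the IAO basis, by charge the IAO charge, at B3LYP-D3(BJ)/def2-SVP. How much charge does C4 hold at the transition state? In rising order of the charge on C4 at the transition state: the methylthio member, 0.04 e; the bromo member, 0.09 e; the acetamido member, 0.24 e; the methoxy member, 0.33 e. Does the charge on C4 at the transition state go along with the barrier?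

Among the four members, in three of the five pairs that differ in both, the lower barrier in electronic energy above the separated molecules at ωB97M-V/def2-TZVP//B3LYP-D3(BJ)/def2-SVP in the gas phase goes with the more positive charge on C4 at the transition state, in the other two with the less positive: the two do not go one way together.

At the other end of that new bond stands C2, the aldehyde carbon. Here, in rising order of the charge on C2 at the transition state: the methoxy member, 0.11 e; the acetamido member, 0.14 e, and the bromo member, 0.14 e, and the methylthio member, 0.14 e, about the same. The other new bond ends at O3, where the optimised structures carry -0.47 e on O3 at the transition state of the methoxy member and -0.50 e on O3 at the transition state of the bromo member. Beside them stand -0.49 e on O3 at the transition state of the methylthio member and -0.49 e on O3 at the transition state of the acetamido member.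

Where on the path do these structures stand? The transition state is central in all four members. What distances separate the reacting atoms there? Two lengths belong to each member, one for each new bond. The saddle points have lengths of 1.95 Å for C4-C2 and 1.97 Å for C8-O3 at the transition state of the methoxy member and lengths of 1.85 Å for C4-C2 and 2.03 Å for C8-O3 at the transition state of the bromo member. Next come lengths of 1.89 Å for C4-C2 and 1.99 Å for C8-O3 at the transition state of the methylthio member and lengths of 1.88 Å for C4-C2 and 2.01 Å for C8-O3 at the transition state of the acetamido member. Which of the two new bonds has come further within a member? At the transition state of the bromo member, C8-O3 is less advanced than C4-C2. C4-C2 is further along than C8-O3 at the transition state of the acetamido member, and C4-C2 is further along than C8-O3 at the transition state of the methylthio member. Does the C4-C2 distance at the transition state go along with the barrier?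

Among the four members, in every pair that differs in both, the lower barrier in electronic energy above the separated molecules at ωB97M-V/def2-TZVP//B3LYP-D3(BJ)/def2-SVP in the gas phase goes with the shorter C4-C2 distance at the transition state; in two further pairs the barrier differs though that distance does not.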